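Start with the drawn reactant, `COC(=O)O[C:8]1=[C:4](Cl)[C@@H:2]2CC[C@H:6]1[C:5]2=[O:9]`, and what sits at each atom that takes part. C5 is a ketone carbon: a double bond to O9, single bonds to the two bridgehead carbons C2 and C6, and nothing else. Each bridgehead carries one hydrogen. Next to C2 stands C4, which bears the chlorine; next to C6 stands C8, which bears the oxygen of the methyl carbonate group. C4 and C8 share the ring double bond, so the chlorine and the carbonate oxygen sit on neighbouring carbons. The third link between the bridgeheads is a pair of methylene groups. Take away the ketone carbon and a six-membered ring is left, spanned by a one-atom bridge.

The reaction as drawn is `COC(=O)O[C:8]1=[C:4](Cl)[C@@H:2]2CC[C@H:6]1[C:5]2=[O:9]>>COC(=O)O[C:8]1=[CH:6]CC[CH:2]=[C:4]1Cl.[C-:5]#[O+:9]`. On the right stand `COC(=O)O[C:8]1=[CH:6]CC[CH:2]=[C:4]1Cl` and `[C-:5]#[O+:9]`, which is carbon monoxide. Going through the labels, C5 has lost both of its ring bonds, so C2-C5 breaks and C6-C5 breaks, and C5 leaves with O9. C5-O9 rises to a triple bond, and as drawn C5 carries a formal minus and O9 a formal plus. Two bonds break and none forms. In the ring, C2-C4 rises to a double bond, C8-C6 rises to a double bond, and C4-C8 drops to a single bond. The product ring still has six members and now holds two double bonds joined through one single bond. C2 and C6 each keep their hydrogen and are the outer ends of that diene; C4 with its chlorine and C8 with its carbonate oxygen are the inner carbons. The methylene pair stays as it was and closes the ring between C2 and C6. The chlorine and the methyl carbonate group keep their bonds as well. So the whole change sits on five carbons and one oxygen. What I want from the calculation is the height of the barrier for this loss of C5 and O9.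

Energies are electronic, at B3LYP-D3(BJ)/def2-SVP; the barrier is counted from the minimum at the reactant end of the path; each number in a solvent rests on single points at the gas-phase geometries and is set against the gas phase; 0.5 kcal/mol or less counts as about the same. The calculation gives a barrier of 34.7 kcal/mol in the gas phase. In acetonitrile the conductor-like model raises the barrier by 0.6 kcal/mol and SMD raises it by 1.9 kcal/mol. In toluene the conductor-like model raises the barrier by 0.4 kcal/mol and SMD raises it by 1.6 kcal/mol: the first counts as about the same as in the gas phase. Between the two solvents in the conductor-like model the barrier differs by 0.2 kcal/mol, which counts as about the same. By charge is meant the IAO charge. The labelled atoms are the bridgehead carbons C2 and C6, the double-bond carbons C4 and C8, the ketone carbon C5 and its oxygen O9: C2-C5 and C6-C5 break, C2-C4 and C8-C6 rise to double bonds, C4-C8 drops to a single bond, and C5-O9 rises to a triple bond. Signs aside, the labelled atoms bear 0.41 e less charge at the transition state than at the reactant end of the path. Take the 7,221 steps computed alike whose labelled atoms bear over 0.10 e less charge, signs aside, at the transition state: in every 100 of them acetonitrile in the conductor-like model lowers the barrier in 31, leaves it about the same in 37 and raises it in 32; this step is among the 32 with the higher barrier; in SMD acetonitrile raises this step's barrier.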